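`O=[S:5]1(=O)[CH2:4][CH:6]=[CH:7][CH:9]=[C:1](C2CC2)[CH2:10]1`

The bonds to break are C4-S5 and C10-S5, in this step: `O=[S:5]1(=O)[CH2:4][CH:6]=[CH:7][CH:9]=[C:1](C2CC2)[CH2:10]1>>O=[S:5]=O.C1CC1[C:1](/[CH:9]=[CH:7]\[CH:6]=[CH2:4])=[CH2:10]`. As drawn, from left to right, this step is a cheletropic loss of sulfur dioxide from a 2,7-dihydrothiepine 1,1-dioxide to a hexa-1,3,5-triene whose middle double bond is cis along the chain. The reactant `O=[S:5]1(=O)[CH2:4][CH:6]=[CH:7][CH:9]=[C:1](C2CC2)[CH2:10]1` is a seven-membered ring of one sulfur, S5, and six carbons. S5 carries two oxygens and is joined to two methylene carbons, C4 and C10. The ring holds the double bonds C6-C7 and C9-C1, joined by the single bond C7-C9. The neighbour of C4 is C6, which bears one hydrogen; the neighbour of C10 is C1, which bears a cyclopropyl group. Both C4-S5 and C10-S5 break, and S5 leaves with its two oxygens as sulfur dioxide, `O=S=O`. The ring is gone, and the open chain `[CH2:4]=[CH:6]/[CH:7]=[CH:9]\[C:1](=[CH2:10])C1CC1` is left. In that chain C4-C6, C7-C9 and C1-C10 each rise to a double bond, while C6-C7 and C9-C1 each drop to a single bond. C4 and C10 are now the two methylene ends of the chain. The geometries come from B3LYP-D3(BJ)/def2-SVP; the barriers, electronic energies in the gas phase, count from the reactant at its lowest located minimum. Between B3LYP/def2-SVP and B3LYP-D3(BJ)/def2-SVP this step's barrier moves by +1.6 kcal/mol: from 19.2 kcal/mol to 20.8 kcal/mol. That move has a median of +1.6 kcal/mol in its class (109 steps computed alike) and runs from +0.8 kcal/mol to +1.8 kcal/mol in eight of ten: this step lies inside that span. In eight of ten or more of these steps the class's median, added to the barrier at B3LYP/def2-SVP, gave the barrier at B3LYP-D3(BJ)/def2-SVP to within 0.8 kcal/mol: on a next step of the class computed alike allow for that much. Left as it stands, this step's 19.2 kcal/mol at B3LYP/def2-SVP lies 1.6 kcal/mol from its barrier at B3LYP-D3(BJ)/def2-SVP; the class's median added gives a sum of 20.8 kcal/mol, 0.0 kcal/mol away: within the allowance. This step is itself among the 109 steps counted. This step's barrier is better taken from ωB97M-V/def2-TZVP, which on the same geometries gives 37.5 kcal/mol.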